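`C[S@:9]([CH2:6][C:4](C=O)=[CH2:3])=[O:2]>>C[S:9][O:2][CH2:3][C:4](C=O)=[CH2:6]`

`C[S@@:9]([CH2:6][C:4](Br)=[CH2:3])=[O:2]>>C[S:9][O:2][CH2:3][C:4](Br)=[CH2:6]`

The two reactions drawn here belong to one class: read from left to right, each is a [2,3]-sigmatropic rearrangement of an allylic sulfoxide or selenoxide (the Mislow-Evans type).

The single change between the two structures is the group on C4: the formyl member carries a formyl group there, the bromo member a bromine atom. Each reactant is an allylic sulfoxide in which S9 bears a methyl group, the oxygen O2 and the methylene carbon C6; C6 is bonded to C4, and C4 is double-bonded to the terminal methylene carbon C3. In both members the bond C3-O2 forms and the bond C6-S9 breaks in the same step, while C4-C6 rises to a double bond, C3-C4 drops to a single bond and S9-O2 drops to a single bond. The changed group sits on C4, which stands next to C3 and C6, the two carbons at which a bond forms or breaks. Each product is an allylic sulfenate ester: S9 keeps its methyl group and is bonded to O2, O2 is bonded to C3, and C4 holds the group and a double bond to C6, now the terminal methylene carbon.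

Gaps of 1.0 kcal/mol or less are left uncalled; both members' barriers are counted from the reactant at its lowest located minimum; every barrier below is an electronic energy at B3LYP-D3(BJ)/def2-SVP; the energies in both media rest on the geometries optimised in the gas phase. In the gas phase the calculation gives 13.2 kcal/mol for the formyl member and 13.8 kcal/mol for the bromo member: the two lie 0.6 kcal/mol apart, too close to call. For the formyl member the barrier in a conductor-like polarizable continuum model of acetonitrile is 15.0 kcal/mol, for the bromo member it is 16.3 kcal/mol; between the two lies a gap of 1.3 kcal/mol, the formyl member being the lower. The change from the gas phase to the conductor-like model of acetonitrile moves the formyl member's barrier by +1.8 kcal/mol and the bromo member's by +2.5 kcal/mol; with its sign, as the bromo member's barrier less the formyl member's, the gap reads +0.6 kcal/mol and then +1.3 kcal/mol: a move of 0.7 kcal/mol. With 156 pairs of 125 reactions of this class counted, a barrier's move has a median size of 2.8 kcal/mol, a gap's move one of 0.5 kcal/mol, and eight of ten gaps move by no more than 1.2 kcal/mol; among the 86 pairs with a called gap in the gas phase the order is the same in the conductor-like model of acetonitrile for 73, the other way round for none and too close to call for 13; the count holds this pair too. As for a further pair of this class, take the gap in the gas phase as the estimate of the gap in the conductor-like model of acetonitrile, usually to within 1.2 kcal/mol; against a gap's 0.5 kcal/mol, a barrier's own median move is 2.8 kcal/mol: twice as much or more; the 1.2 kcal/mol comes from the spread of the gaps' moves and holds nothing of the error of the continuum model. With 0.7 kcal/mol, the move of this pair's gap lies within the 1.2 kcal/mol that eight of ten keep; in the gas phase the two are too close to call; in the conductor-like model of acetonitrile the formyl member has the lower barrier.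

How often such an estimate holds was counted on some computed cases of the class; for further cases it may hold less often.

The def2-SVP basis is too small for the bonds of oxidised sulfur. Outside that comparison, on the same geometries, the more reliable ωB97M-V/def2-TZVP gives gas-phase barriers of 24.2 kcal/mol for the formyl member and 26.6 kcal/mol for the bromo member. By those values the formyl member has the lower barrier.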